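`COC(OC)[C:3]1=[CH:4][CH2:2][C:8](=[O:5])[CH2:1]1`

Two bonds to break, C2-C8 and C1-C8, and none drawn as new, in `COC(OC)[C:3]1=[CH:4][CH2:2][C:8](=[O:5])[CH2:1]1>>COC(OC)[C:3]([CH:4]=[CH2:2])=[CH2:1].[C-:8]#[O+:5]`.

The step drawn here, read from left to right, is a cheletropic loss of carbon monoxide from a cyclic ketone to a diene.

Notes to self on the drawing. The reactant is a five-membered all-carbon ring, running C3, C4, C2, C8, C1 and back to C3. C8 is the carbonyl carbon, double-bonded to O5 and flanked by the two methylene carbons C2 and C1, so both breaking bonds end at C8. The ring's carbon-carbon double bond joins C3 and C4. C4 carries one hydrogen. C3 carries none; its substituent is a dimethoxymethyl group, a carbon holding one hydrogen and two methoxy groups. On the product side, C2-C4 rises to a double bond, C3-C1 rises to a double bond, and C4-C3 drops to a single bond. The diene chain runs C2, C4, C3, C1, with methylene ends at C2 and C1. C8 and O5 make up the carbon monoxide, and C8-O5 is drawn triple there.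

Barriers are heights above the reactant at its lowest located minimum; the barriers told here are electronic energies, all at B3LYP-D3(BJ)/def2-SVP; a solvent model enters by single points alone, on the geometries optimised in the gas phase.

The barrier of this step is 55.9 kcal/mol in a conductor-like polarizable continuum model of acetonitrile, 57.7 kcal/mol in the SMD (solvation model based on density) continuum model of acetonitrile; that makes a shift of +1.8 kcal/mol.

Looking at all 453 counted steps of this class, this change of model moves the barrier by +1.3 kcal/mol in the median; +1.0 kcal/mol to +2.1 kcal/mol covers eight of ten steps; this step is one of the counted; it lies within that span.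

Turning to a further step of this class, add 1.3 kcal/mol to its barrier in the conductor-like model of acetonitrile to estimate the one in the SMD model of acetonitrile; the margin on that is 0.8 kcal/mol, the farthest that the span runs from its median; that margin is on the change of model alone; with 0.8 kcal/mol of margin on 1.3 kcal/mol, eight cases of ten share the sign of the shift, while its size runs from +1.0 kcal/mol to +2.1 kcal/mol.

Carried out on this step, the rule gives 55.9 kcal/mol plus 1.3 kcal/mol, that is 57.2 kcal/mol, and the calculation in the SMD model of acetonitrile has 57.7 kcal/mol; the two lie 0.5 kcal/mol apart, inside the margin; the barrier in the conductor-like model of acetonitrile, left as it is, lies 1.8 kcal/mol from the value computed in the SMD model of acetonitrile.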